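`Fc1c(F)c(F)c([C:2]#[N+:7][S-:6])c(F)c1F.CS[C:5]#[C:8]C>>CS[c:5]1[c:2](-c2c(F)c(F)c(F)c(F)c2F)[n:7][s:6][c:8]1C`

`Fc1c(F)c(F)c([C:2]#[N+:7][S-:6])c(F)c1F.C[C:8]#[C:5]Br>>C[c:8]1[s:6][n:7][c:2](-c2c(F)c(F)c(F)c(F)c2F)[c:5]1Br`

Read from left to right, both reactions drawn here are of one class: each is a 1,3-dipolar cycloaddition of a nitrile sulfide to an alkyne.

Common to the methylthio member and the bromo member is the nitrile sulfide, a chain of the atoms C2, N7 and S6. C2 carries a pentafluorophenyl ring and is joined to N7 by a triple bond. N7 bears a formal positive charge and S6 a formal negative charge. Also common to both members is the methyl group on C8 of the alkyne, whose two alkyne carbons are C5 and C8. Two bonds form in each reaction: C2-C5 and S6-C8. As drawn, no bond breaks. C2-N7 and C5-C8, each drawn as a triple bond in its reactant, both stand in the ring of the product.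

The one group that differs sits on C5, an atom that takes on one of the new bonds. In the methylthio member it is a methylthio group, attached through its sulfur atom; in the bromo member it is a bromine atom.

Each product is an isothiazole, a five-membered ring of one sulfur, one nitrogen and three carbon atoms. The ring runs S6, N7, C2, C5, C8 and closes back to S6. In both products C2 bears the pentafluorophenyl ring and C8 the methyl group, while C5 keeps the methylthio group in the methylthio member and the bromine atom in the bromo member.

Both members' barriers are counted from the separated molecules; one set of geometries, from the gas phase, serves both media; at 1.0 kcal/mol or less a gap counts as too close to call; electronic energy and the level B3LYP-D3(BJ)/def2-SVP hold for every barrier here. In the gas phase the calculation gives 5.9 kcal/mol for the methylthio member and 7.6 kcal/mol for the bromo member: the methylthio member has the lower one, by 1.7 kcal/mol. In a conductor-like polarizable continuum model of toluene the barrier is 7.2 kcal/mol for the methylthio member and 8.7 kcal/mol for the bromo member; the methylthio member's is the lower by 1.5 kcal/mol. Going from the gas phase to the conductor-like model of toluene, the barrier of the methylthio member moves by +1.3 kcal/mol, that of the bromo member by +1.1 kcal/mol; with its sign, as the bromo member's barrier less the methylthio member's, the gap reads +1.7 kcal/mol and then +1.5 kcal/mol: a move of 0.2 kcal/mol. Over 312 counted pairs, made of 247 reactions of this class, a barrier's move has a median size of 1.2 kcal/mol, a gap's move one of 0.1 kcal/mol, and eight of ten gaps move by no more than 0.3 kcal/mol; the order that is called in the gas phase, in 99 pairs, stands in the conductor-like model of toluene in 91, is turned round in none and is too close to call in 8; this pair is among those counted. Where a further pair of the class comes in, what the gap is in the gas phase serves as the estimate in the conductor-like model of toluene, and 0.3 kcal/mol is what eight of ten keep within; a barrier by itself moves by 1.2 kcal/mol in the median, at least twice as far as a gap (0.1 kcal/mol); these numbers are on the change of medium alone, not on how true the continuum model is. Here the gap moves by 0.2 kcal/mol and so lies within the 0.3 kcal/mol that eight of ten keep; and the order stands: the lower barrier is the methylthio member's in the gas phase and in the conductor-like model of toluene.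

How often such an estimate holds was counted on some computed cases of the class; for further cases it may hold less often.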